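In `FC(F)(F)[C:2]#[CH:6].c1ccc2c(c1)O[B:7]([Br:8])O2>>FC(F)(F)/[C:2](=[CH:6]/[B:7]1Oc2ccccc2O1)[Br:8]`, the bonds to make are C6-B7 and C2-Br8, and the bond to break is B7-Br8. The step drawn here, read from left to right, is a haloboration of an alkyne, boron and the halogen adding to one side over four centres.

The left side holds two molecules. The alkyne `[CH:6]#[C:2]C(F)(F)F` has a chain of three carbons: C6 is the end carbon of the triple bond and bears a hydrogen, and C2 is the inner carbon of the triple bond and bears the trifluoromethyl group. The bromine compound `[Br:8][B:7]1Oc2ccccc2O1` is built on a five-membered ring of one boron, two oxygens and two neighbouring carbons of a benzene ring. That boron is B7, and its three neighbours are the two ring oxygens and Br8.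

The right side holds one molecule, `FC(F)(F)/[C:2]([Br:8])=[CH:6]/[B:7]1Oc2ccccc2O1`, and every atom of both starting molecules appears in it. C6-C2 is a triple bond on the left and a double bond on the right. C6 bears its hydrogen and B7, so the whole boron ring hangs on the end carbon of the alkene. Br8 passes from B7 to C2, where it shares the carbon with the trifluoromethyl group. The three neighbours of B7 are now the two ring oxygens and C6. As drawn, B7 and Br8 stand on the same side of the double bond, and the hydrogen on C6 stands on the same side as the trifluoromethyl group.

By reaction energy is meant the difference between the separate, relaxed molecules of the two sides; the two levels differ in how the energy is computed, not in the structures: the geometries are those of B3LYP-D3(BJ)/def2-SVP; all energies are electronic energies in the gas phase. This step's reaction energy is -26.0 kcal/mol at M06-2X/def2-TZVP and -26.7 kcal/mol at ωB97M-V/def2-TZVP: a shift of -0.7 kcal/mol. In this class, with 87 steps counted, shifts run from -1.8 kcal/mol to -0.6 kcal/mol in eight cases of ten, with a median of -1.3 kcal/mol; among those counted, this step lies inside that span. For a further step in this class, the estimate of the reaction energy at ωB97M-V/def2-TZVP is the value at M06-2X/def2-TZVP less 1.3 kcal/mol, allowing 0.7 kcal/mol, that span's farthest reach from its median; the margin is on the shift between the two levels alone, not on how accurate either level is; in this class the margin exceeds half of the median shift (0.7 kcal/mol against 1.3 kcal/mol): eight of ten counted steps shift the same way, by anything from -1.8 kcal/mol to -0.6 kcal/mol, so the rule gives the direction rather than the size. Applied to this step, the rule turns -26.0 kcal/mol into -27.3 kcal/mol (less 1.3 kcal/mol), where ωB97M-V/def2-TZVP gives -26.7 kcal/mol, a gap of 0.6 kcal/mol, inside the margin; without the median shift the two values lie 0.7 kcal/mol apart.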